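Student: When these two molecules join to give the ring, what happens to the two new bonds along the way, and where does the top of the climb lie?

Tutor: Let us begin with the drawings. The first partner is `[CH:3]#[N+:4][NH-:6]`, a chain of three heavy atoms. C3 at one end bears a hydrogen, N4 in the middle carries the formal positive charge, and N6 at the other end bears a hydrogen and the formal negative charge. The second partner is `COB(OC)[C:7]#[CH:1]`, an alkyne. C1 is its terminal carbon with a hydrogen, and C7 is the carbon joined to boron, which in turn holds two methoxy groups. The product is `COB(OC)[c:7]1[nH:6][n:4][cH:3][cH:1]1`, a ring of five atoms in which the boron group still stands on C7.

Compare the two sides and the changes can be read off. C3-C1 forms and N6-C7 forms, so the carbon end of the chain goes to the terminal alkyne carbon, and the nitrogen end goes to the carbon that bears boron. At the transition state the reacting atoms form a ring of five atoms.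

That leaves three questions. Where on the path does the transition state lie? How high is it? And do the two new bonds change together or one after the other?

Two conventions are needed for what comes next. For the energies, the level is B3LYP-D3(BJ)/def2-SVP in the gas phase and the energies are given in electronic energy, unless something else is named; a barrier is counted from the complex of the two partners. For the bonds, the bond orders are of Wiberg's kind, in the IAO basis and the charges are IAO charges.

Now we walk along the path from the reactant end, watching the two gaps that have to close. Near the start of the stretch, 2% into the stretch of the path in which the bonds change, the electronic energy at B3LYP-D3(BJ)/def2-SVP in the gas phase stands at 6.0 kcal/mol above the complex of the two partners; C3-C1 is 2.52 Å long (bond order 0.10), N6-C7 is 2.71 Å long (0.06).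

The next thing to look for is the top. In the calculation, the transition state lies at 17% of the stretch of the path in which the bonds change. The climb to it comes out as a barrier of 8.1 kcal/mol in electronic energy above the complex of the two partners at B3LYP-D3(BJ)/def2-SVP in the gas phase. A second level on the same geometries gives a barrier of 9.7 kcal/mol in electronic energy above the complex of the two partners at ωB97M-V/def2-TZVP//B3LYP-D3(BJ)/def2-SVP in the gas phase.

Beyond the top, keep your eye on each new bond by itself and ask where it reaches the middle of its change. For the carbon-carbon bond, C3-C1 is half changed at 37% of the stretch of the path in which the bonds change. For the nitrogen-carbon bond, N6-C7 is half changed at 63% of that stretch. As for the sequence, along the path N6-C7 lags behind C3-C1.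

What remains is the product end, where the ring stands closed and the lengths of both new bonds can be read beside the energy. There, 99% into the stretch of the path in which the bonds change, the electronic energy at B3LYP-D3(BJ)/def2-SVP in the gas phase stands at 80.6 kcal/mol below the complex of the two partners; C3-C1 is 1.43 Å long (bond order 1.29), N6-C7 is 1.42 Å long (1.17).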